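`C[N+:8](=[CH2:6])[C-:1](C(=O)C(F)F)[C:7](C(F)F)=[O:5]`

Note to self on this ring closure, starting from the drawing. The nitrogen N8 carries a methyl group, is double-bonded to the methylene carbon C6 and is single-bonded to C1. C1 holds two difluoroacetyl groups, and the carbonyl of one of them is labelled: C7 with O5, with a difluoromethyl group on C7. Formal charges: plus on N8, minus on C1, so the reactant is an azomethine ylide, neutral overall. The step as drawn: `C[N+:8](=[CH2:6])[C-:1](C(=O)C(F)F)[C:7](C(F)F)=[O:5]>>C[N:8]1[CH2:6][O:5][C:7](C(F)F)=[C:1]1C(=O)C(F)F`.

Walk along the chain: C6, N8, C1, C7, O5. That is five atoms in a row, and its two ends, C6 and O5, are the pair that must meet. Now the arrows. The lone pair on C1 goes into the link to C7, and C1-C7 rises to a double bond. The carbonyl pair goes onto O5, and C7-O5 drops to a single bond. O5 then uses a lone pair on C6, and C6-O5 forms. The pair of the double bond at the methylene carbon goes back onto N8, and N8-C6 drops to a single bond.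

The product has a five-membered ring holding one nitrogen and one oxygen, with a carbon-carbon double bond in it. Both formal charges are gone. The methyl group stays on N8, the difluoromethyl group stays on C7, and the unlabelled difluoroacetyl group stays on C1. Nothing breaks outright in this step: one bond forms and three change order. In the transition state, the carbonyl of the unlabelled difluoroacetyl group is s-cis to the forming C1-C7 double bond.

No structure was relaxed in a solvent: each number there rests on single points at the gas-phase geometries and is set against the gas phase; energies are electronic, at B3LYP-D3(BJ)/def2-SVP, the barrier counted from the minimum at the reactant end of the path; 0.5 kcal/mol or less counts as about the same.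

For the ring closure the calculation finds a barrier of 3.1 kcal/mol in the gas phase.

With the conductor-like model, acetonitrile raises the barrier by 3.8 kcal/mol; toluene raises it by 2.0 kcal/mol.

With SMD, acetonitrile raises the barrier by 3.6 kcal/mol; toluene raises it by 1.8 kcal/mol.

Which of the two continuum models is used, the conductor-like one or SMD, moves the barrier by no more than 0.5 kcal/mol for either solvent.

Charges are IAO charges.

The labelled atoms are C1, the carbon bearing the two acyl groups, C7 and O5 of the labelled carbonyl, the methylene carbon C6 and the nitrogen N8: at them C6-O5 forms, C1-C7 rises to a double bond, N8-C6 drops to a single bond and C7-O5 drops to a single bond.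

Signs aside, the labelled atoms bear 0.14 e less charge at the transition state than at the reactant end of the path.

Of every 100 steps computed alike whose labelled atoms bear over 0.10 e less charge, signs aside, at the transition state, acetonitrile in the conductor-like model lowers the barrier in 31, leaves it about the same in 35 and raises it in 34: this step is one of the 34 with the higher barrier; in SMD acetonitrile raises this step's barrier.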